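`COC(OC)[SiH2:1][CH2:8][C:6]#[N:4]`

Trust nothing yet but the drawing. Si1 is a silicon that carries two hydrogens and a carbon bearing two methoxy groups, and its fourth neighbour is C8. C8 is a methylene group, and its other neighbour is C6, the carbon of the cyano group, whose terminal atom is N4. The reacting atoms make a chain: Si1, C8, C6, N4. The reaction as drawn is `COC(OC)[SiH2:1][CH2:8][C:6]#[N:4]>>COC(OC)[SiH2:1][N:4]=[C:6]=[CH2:8]`. The step drawn here, read from left to right, is a 1,3 shift of silicon from carbon to nitrogen in alpha-silyl nitriles.

Compare the two sides atom by atom. The dimethoxymethyl group and the two hydrogens on silicon stand alike on both. Si1 has four neighbours on each side: the two hydrogens, the dimethoxymethyl carbon, and one atom of the chain, which is C8 on the left and N4 on the right. N4 has C6 as its sole neighbour on the left and carries Si1 on the right. C6 keeps the same two neighbours throughout. So Si1-N4 forms and Si1-C8 breaks. C8-C6 is drawn single on the left and double on the right, and C6-N4 is drawn triple on the left and double on the right. What the drawing leaves open is the energy of all this and the place of the transition state on the path.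

What follows is electronic energy at B3LYP-D3(BJ)/def2-SVP in the gas phase, with each barrier counted from the minimum at the reactant end of the path, wherever nothing else is named. Bond orders are Wiberg bond orders in the IAO basis and charges are IAO charges.

What do Si1-N4 and Si1-C8 measure on the climb? Once 25% of the stretch of the path in which the bonds change lies behind, the electronic energy at B3LYP-D3(BJ)/def2-SVP in the gas phase has come to 40.8 kcal/mol above the minimum at the reactant end of the path; Si1-N4 measures 2.48 Å (bond order 0.08), Si1-C8 measures 2.12 Å (0.61).

Where does the transition state lie? The transition state comes at 45% of the stretch of the path in which the bonds change. And is that place early or late, judged by the bonds themselves? Early or late is judged here by the bond orders: on average the two forming and breaking bonds have come 50% of their way at the transition state (early under 40%, late over 60%), which makes it central; the place on the way, in per cent of the stretch, is a second measure.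

How high does the transition state stand? The calculation gives a 55.0 kcal/mol barrier in electronic energy above the minimum at the reactant end of the path at B3LYP-D3(BJ)/def2-SVP in the gas phase. Beside it stands a 52.4 kcal/mol barrier in electronic energy above the minimum at the reactant end of the path at ωB97M-V/def2-TZVP//B3LYP-D3(BJ)/def2-SVP in the gas phase. The path has a single stage.

What is left of Si1-C8 on the way down, and how firm has Si1-N4 become? Once 99% of the stretch of the path in which the bonds change lies behind, the electronic energy at B3LYP-D3(BJ)/def2-SVP in the gas phase has come to 19.8 kcal/mol above the minimum at the reactant end of the path; Si1-N4 measures 1.80 Å (bond order 0.76), Si1-C8 measures 3.31 Å (0.04). At 99% of that stretch the path is not yet at its end: the energy there lies 11.5 kcal/mol above the minimum at the product end of the path. The step has a reaction energy that comes to 8.3 kcal/mol in electronic energy between the minima at the two ends of the path at B3LYP-D3(BJ)/def2-SVP in the gas phase.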